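Bonds to make and break in `C[C:9]1(C)CC(=O)[C:7](N)=[C:1]1[OH:5]>>[H]/[O+:5]=[C-:1]\[C:7]1(N)C(=O)C[C:9]1(C)C`: C9-C7 and C9-C1. What changes in this step is this: a carbon-carbon bond forms, a carbon-carbon bond breaks, a carbon-oxygen single bond becomes a double bond and a carbon-carbon double bond becomes a single bond; the class of this step holds steps that start from one molecule, taken from a public data set and computed anew, that share one pattern of such changes with it. In the steps of one class the same bonds change and the same ones share an atom; the members have at most 10 non-hydrogen atoms. The reactant is a five-membered ring of carbons, read round as C9, a methylene carbon, a ketone carbon, C7 and C1. C9 is quaternary: it bears two methyl groups and is bonded to the methylene carbon and to C1. C7 bears an amino group, is bonded to the ketone carbon and is double-bonded to C1. C1 bears the hydroxyl group, with O5 as its oxygen. In the step C9-C1 breaks and C9-C7 forms, which leaves C9 bonded to C7 in place of C1. C1-O5 rises to a double bond and C1-C7 drops to a single bond. At the saddle point three of the four labelled atoms, C9, C7 and C1, form a ring, and O5 lies outside it. New in the product is a four-membered ring of C7, the ketone carbon, the methylene carbon and C9, with C1 outside that ring as a substituent on C7. C7 now has four non-hydrogen neighbours: the amino nitrogen, the ketone carbon, C9 and C1. C1 now has just two bonded neighbours, C7 and O5, and is drawn with a formal negative charge. O5 is drawn with a formal positive charge and carries its hydrogen. The two barriers are taken from the minimum at the reactant end of the path; one level serves throughout, B3LYP-D3(BJ)/def2-SVP, for geometries and harmonic frequencies too; free energies are for an ideal gas at 1 atm, 298.15 K; in this class one molecule passes through the saddle point. A free energy of activation holds more than the electronic barrier: the changes in zero-point energy and thermal enthalpy, and the entropy change times minus the temperature. This step's barrier goes from 90.2 kcal/mol in electronic energy to 88.2 kcal/mol in free energy: by -2.0 kcal/mol. The class is counted over 65 steps: their median correction is -1.3 kcal/mol, and four in five of them fall between -2.2 kcal/mol and -0.6 kcal/mol; the step told here lies inside that range. On a further step of the class take 1.3 kcal/mol off the electronic barrier and keep a margin of 0.9 kcal/mol: that held in at least four of five counted steps. Tried on this step: 90.2 kcal/mol with 1.3 kcal/mol taken off comes to 88.9 kcal/mol; the calculation gives 88.2 kcal/mol: 0.7 kcal/mol off, inside the margin.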